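Which groups sit on or next to the reacting atoms? The drawing settles that much: `Cl[C:9]([CH:1]=[CH2:2])=[CH2:3].C[C:5](C)=[CH:7]C(=O)C(F)(F)F>>C[C:5]1(C)[CH2:2][CH:1]=[C:9](Cl)[CH2:3][C@@H:7]1C(=O)C(F)(F)F`. In the first partner a chlorine stands on C9. C9 also carries the methylene end C3 and is joined to C1, and C1 is joined to the other methylene end, C2. In the second partner C5 bears two methyl groups, while C7 bears one hydrogen and the trifluoroacetyl group. Which bonds have to change? C2-C5 forms and C3-C7 forms, so a ring of six atoms closes. C1-C9 rises to a double bond, while C2-C1, C9-C3 and C5-C7 each drop to a single bond. As drawn, from left to right, this step is a Diels-Alder reaction.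

What would someone working blind from these structures say? The forecaster reasoned that the chlorine should activate the diene only modestly. It reasoned that the trifluoroacetyl group should lower the empty orbital of the alkene. The forecaster expected a further cost from the quaternary centre made at C5, and it expected a penalty from the regiochemistry as written. The forecaster judged that these costs would push the barrier up. It reasoned that turning two pi bonds into two sigma bonds should release a great deal of energy. It expected the new quaternary carbon and the lost conjugation of alkene and ketone to trim that release.

Before any number can mean anything, its terms must be fixed: here the level is ωB97M-V/def2-TZVP//B3LYP-D3(BJ)/def2-SVP in the gas phase, energies are told in electronic energy and a barrier is measured from the separated molecules, save where something else is named. How high is the saddle point? The calculation finds a 21.0 kcal/mol barrier at ωB97M-V/def2-TZVP//B3LYP-D3(BJ)/def2-SVP in the gas phase, in electronic energy, above the separated molecules. The blind forecast of 22.0 kcal/mol for the barrier in electronic energy above the separated molecules at ωB97M-V/def2-TZVP//B3LYP-D3(BJ)/def2-SVP in the gas phase turned out 1.0 kcal/mol too high, which counts as a hit.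

What does zero-point energy do to that figure? The step then shows a 22.9 kcal/mol barrier at ωB97M-V/def2-TZVP//B3LYP-D3(BJ)/def2-SVP in the gas phase, in electronic energy with zero-point energy, above the separated molecules. And enthalpy? The same saddle point has a 21.9 kcal/mol barrier at ωB97M-V/def2-TZVP//B3LYP-D3(BJ)/def2-SVP in the gas phase, in enthalpy, above the separated molecules.

The next quantity is the cost of reaching the saddle point from the starting molecules at a chosen temperature and standard state, and it is the quantity that enters a rate expression. What does it come to here? The calculation arrives at a 37.5 kcal/mol barrier at ωB97M-V/def2-TZVP//B3LYP-D3(BJ)/def2-SVP in the gas phase, in free energy (harmonic, 1 atm), above the separated molecules. How do the low modes enter? Their treatment leads to a 37.9 kcal/mol barrier at ωB97M-V/def2-TZVP//B3LYP-D3(BJ)/def2-SVP in the gas phase, in free energy (low modes after Grimme, 1 atm), above the separated molecules. The standard state remains to be asked about. For it the step has a 35.6 kcal/mol barrier at ωB97M-V/def2-TZVP//B3LYP-D3(BJ)/def2-SVP in the gas phase, in free energy (harmonic, 1 M), above the separated molecules. With the low modes treated as before, the step has a 36.0 kcal/mol barrier at ωB97M-V/def2-TZVP//B3LYP-D3(BJ)/def2-SVP in the gas phase, in free energy (low modes after Grimme, 1 M), above the separated molecules.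

Where does the step lead? The path has a reaction energy of -40.0 kcal/mol at ωB97M-V/def2-TZVP//B3LYP-D3(BJ)/def2-SVP in the gas phase, in electronic energy, between the minima at the two ends of the path. The calculation reports a reaction energy of -36.0 kcal/mol at B3LYP-D3(BJ)/def2-SVP in the gas phase, in electronic energy, between the minima at the two ends of the path. The partners show a reaction energy of -43.1 kcal/mol at ωB97M-V/def2-TZVP//B3LYP-D3(BJ)/def2-SVP in the gas phase, in electronic energy, between the separate, relaxed molecules of the two sides. The blind forecast of -31.0 kcal/mol for the reaction energy in electronic energy between the separate, relaxed molecules of the two sides at ωB97M-V/def2-TZVP//B3LYP-D3(BJ)/def2-SVP in the gas phase turned out 12.1 kcal/mol too high.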